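Notes on this one, for later. The bonds to track in `O=[N+]([O-])c1cccc([C@@H:6]([O:5][CH:9]=[CH2:1])[CH:8]=[CH2:2])c1>>O=[N+]([O-])c1cccc(/[CH:6]=[CH:8]\[CH2:2][CH2:1][CH:9]=[O:5])c1`: C1-C2 has to form and O5-C6 has to break. Reading across the two sides, C9-O5 rises to a double bond and C6-C8 rises to a double bond, while C1-C9 drops to a single bond and C8-C2 drops to a single bond. The aryl ring with its nitro group stays on C6 on both sides. The step drawn here, read from left to right, is a Claisen-type [3,3]-sigmatropic rearrangement of an allyl vinyl or allyl aryl ether, sulfide or amine. At the saddle point the reacting atoms form a ring of six atoms, in a boat shape.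

The saddle point and the minima on both sides were optimised at B3LYP-D3(BJ)/def2-SVP, and every other level in these notes is a single point on those geometries. What I want to pin down: how high is the barrier at each level, where does the product end up at each level, and how far does each single point stand from the optimisation level?

For all that follows, the level is B3LYP-D3(BJ)/def2-SVP in the gas phase, the energies are given in electronic energy and a barrier is counted from the reactant at its lowest located minimum, unless something else is named. The starting figure is a 29.2 kcal/mol barrier at B3LYP-D3(BJ)/def2-SVP in the gas phase, in electronic energy, above the reactant at its lowest located minimum. A change of basis set alone brings a 27.2 kcal/mol barrier at B3LYP-D3(BJ)/6-31G(d)//B3LYP-D3(BJ)/def2-SVP in the gas phase, in electronic energy, above the reactant at its lowest located minimum. Keeping that basis set and taking a second functional, the calculation arrives at a 37.5 kcal/mol barrier at M06-2X/6-31G(d)//B3LYP-D3(BJ)/def2-SVP in the gas phase, in electronic energy, above the reactant at its lowest located minimum. Back on the basis set of the optimisation, a third functional yields a 33.0 kcal/mol barrier at PBE0-D3(BJ)/def2-SVP//B3LYP-D3(BJ)/def2-SVP in the gas phase, in electronic energy, above the reactant at its lowest located minimum. The closing single point, with its own functional and basis set, comes to a 36.6 kcal/mol barrier at ωB97M-V/def2-TZVP//B3LYP-D3(BJ)/def2-SVP in the gas phase, in electronic energy, above the reactant at its lowest located minimum.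

Now the other end of the path, with the levels in the same order. Here the starting figure is a -19.9 kcal/mol reaction energy at B3LYP-D3(BJ)/def2-SVP in the gas phase, in electronic energy, between the reactant and the product, each at its lowest located minimum. The change of basis set brings a -21.0 kcal/mol reaction energy at B3LYP-D3(BJ)/6-31G(d)//B3LYP-D3(BJ)/def2-SVP in the gas phase, in electronic energy, between the reactant and the product, each at its lowest located minimum. The second functional yields a -18.5 kcal/mol reaction energy at M06-2X/6-31G(d)//B3LYP-D3(BJ)/def2-SVP in the gas phase, in electronic energy, between the reactant and the product, each at its lowest located minimum. The third functional yields a -21.1 kcal/mol reaction energy at PBE0-D3(BJ)/def2-SVP//B3LYP-D3(BJ)/def2-SVP in the gas phase, in electronic energy, between the reactant and the product, each at its lowest located minimum. The closing single point comes to a -18.5 kcal/mol reaction energy at ωB97M-V/def2-TZVP//B3LYP-D3(BJ)/def2-SVP in the gas phase, in electronic energy, between the reactant and the product, each at its lowest located minimum.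

Now each single point against the optimisation level, barriers only. For the swap of basis set, in electronic energy in the gas phase, the change from B3LYP-D3(BJ)/def2-SVP to B3LYP-D3(BJ)/6-31G(d)//B3LYP-D3(BJ)/def2-SVP lowers the barrier, counted from the reactant at its lowest located minimum, by 2.0 kcal/mol. For the second functional, in electronic energy in the gas phase, the change from B3LYP-D3(BJ)/def2-SVP to M06-2X/6-31G(d)//B3LYP-D3(BJ)/def2-SVP raises the barrier, counted from the reactant at its lowest located minimum, by 8.3 kcal/mol. For the third functional, in electronic energy in the gas phase, the change from B3LYP-D3(BJ)/def2-SVP to PBE0-D3(BJ)/def2-SVP//B3LYP-D3(BJ)/def2-SVP raises the barrier, counted from the reactant at its lowest located minimum, by 3.8 kcal/mol. For the closing single point, in electronic energy in the gas phase, the change from B3LYP-D3(BJ)/def2-SVP to ωB97M-V/def2-TZVP//B3LYP-D3(BJ)/def2-SVP raises the barrier, counted from the reactant at its lowest located minimum, by 7.4 kcal/mol.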